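`[H]/[N:9]=[CH:6]\[C:4](N)=[CH:1]\C`

Which bonds have to be made and broken among C1, C4, C6 and N9 in `[H]/[N:9]=[CH:6]\[C:4](N)=[CH:1]\C>>C[CH:1]1[NH:9][CH:6]=[C:4]1N`?

The steps of its class are taken from two public data sets and computed anew: those in which the same pattern of bonds between the same elements forms, breaks and changes in order.

What is the starting molecule? It is an open chain with N9, C6, C4 and C1 in a row and a methyl group beyond C1. N9 is double-bonded to C6, as in an imine, C6 is single-bonded to C4, and C4 is double-bonded to C1. N9 bears one hydrogen and C6 bears one hydrogen. C4 bears an amino group. C1 bears one hydrogen and the methyl group. The molecule is neutral, and no atom carries a formal charge. N9 and C1, the two ends of the reacting chain, are unbonded.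

What has to happen between these four atoms? C1-N9 forms, joining the two ends. C4-C1 drops to a single bond. C6-N9 drops to a single bond. C4-C6 rises to a double bond. One bond forms and none breaks, and the other three stay in place with a new order.

Does any other atom change partner? None does. Each hydrogen stays on the atom that bears it in the drawing, the amino group stays on C4, and the methyl group stays on C1.

What shape do the reacting atoms take on the way? At the saddle point they form a ring of four atoms.

What is new in the product? It holds a ring of four atoms, three carbons and one nitrogen. The ring double bond carries the amino group, and the saturated ring carbon next to nitrogen carries the methyl group.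

Barriers from the minimum at the reactant end of the path, in electronic energy, in the gas phase, on geometries optimised at B3LYP-D3(BJ)/def2-SVP.

Between B3LYP/def2-SVP and B3LYP-D3(BJ)/def2-SVP this step's barrier moves by -0.1 kcal/mol: from 53.4 kcal/mol to 53.3 kcal/mol.

That move has a median of -0.1 kcal/mol in its class (261 steps computed alike) and runs from -0.7 kcal/mol to +0.4 kcal/mol in eight of ten: this step lies inside that span.

A small median move, -0.1 kcal/mol: what counts on a next step of this class computed alike is the allowance, 0.6 kcal/mol around the barrier at B3LYP/def2-SVP with the median added: it held in eight of ten or more of these steps.

For this step the sum is 53.3 kcal/mol and the barrier at B3LYP-D3(BJ)/def2-SVP 53.3 kcal/mol: 0.0 kcal/mol apart, within the allowance; without the median added the miss is 0.1 kcal/mol; this step is one of the 261 steps counted.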